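How high is the barrier of this one step: `O=C(N(c1[c:2]cc(cc1S(=O)(=O)NC1CCCC1)-c1csc([nH]1)=O)C[CH:1]=[CH2:5])C1CC1>>c1c(c[c:2]2c(N(C(C3CC3)=O)C[CH:1][CH2:5]2)c1S(=O)(=O)NC1CCCC1)-c1csc(=O)[nH]1`?

Read left to right, the step is a six-membered ring closure by an aryl radical onto an allyl group.

What sits around the reacting atoms? In the reactant, C2 is the radical carbon of the benzene ring. One ring neighbour of C2 bears a nitrogen, and that nitrogen carries the cyclopropanecarbonyl group and the allyl group. The other ring neighbour of C2 is a plain ring carbon bearing hydrogen. The next carbon along holds a five-membered ring with sulfur and nitrogen in it. The sulfonamide group, with its cyclopentyl substituent, stands on the far side of the nitrogen-bearing carbon. The allyl group ends in the alkene carbons C1 and C5, and C5 is the terminal one.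

Which bonds change? C5-C2 forms. C5-C1 becomes a single bond. Nothing is drawn as breaking, and in the product the radical centre is C1.

How long are these two bonds at the saddle point? The optimised structure shows C5-C2 of length 2.32 Å in the transition structure, with C5-C1 of length 1.35 Å in the transition structure.

What do the two sides offer for comparison? The alkene in the reactant has C5-C1 at 1.32 Å at the reactant end of the path. The drawn product has C5-C2 at 1.51 Å at the path's end, alongside C5-C1 measuring 1.49 Å at the product end of the path.

Now the energies. For these, barriers count from the starting minimum, as gas-phase free energy (Grimme's treatment of low modes, 298 K, 1 atm). A neural network potential named OrbMol v2 yielded both geometries and energies.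

The climb to the saddle point comes out as a 4.3 kcal/mol barrier. A single starting conformer stands behind the barrier.

And where does the step finish? The calculation assigns it a -37.5 kcal/mol reaction energy, between the two end minima. The potential approximates ωB97M-V/def2-TZVPD.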